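`C[c:1]1nc[cH:7][n:5][n:9]1.CS[C:8]#[CH:6]`

A methyl group sits on C1 of the triazine, a methylthio group sits on C8 of the alkyne, and C7 and C6 each carry a hydrogen: `C[c:1]1nc[cH:7][n:5][n:9]1.CS[C:8]#[CH:6]>>CS[c:8]1[cH:7]cn[c:1](C)[cH:6]1.[N:5]#[N:9]`. The step drawn here, read from left to right, is a Diels-Alder reaction of a triazine or pyridazine with an alkyne in which dinitrogen leaves in the same kinetic step. From the saddle point the path followed at this level leads down to the aromatic ring and dinitrogen and passes the bicyclic adduct's geometry without stopping at a minimum. The triazine is a six-membered ring with three nitrogens. N5 and N9 are neighbours in that ring, with N9 bonded to C1 and N5 bonded to C7. The third ring nitrogen stands next to C1, and an unlabelled ring carbon with its hydrogen stands next to C7. The alkyne is a short chain: C6 and C8 share a triple bond, and a sulfur links C8 to a methyl group. Two bonds are new on the product side, C1-C6 and C7-C8. Two bonds are gone, C1-N9 and N5-C7. The right side holds two molecules. One is a pyridine, a six-membered ring with one nitrogen. In that ring C6 stands between C1 and C8, and C8 is bonded to C7. C6-C8 is now a ring bond of the pyridine. The other molecule is dinitrogen, with N5 and N9 joined by a triple bond. A reaction energy is the difference between the separate, relaxed molecules of the two sides; electronic energies in the gas phase are used throughout; only the level of the energy changes: the geometries are those of B3LYP-D3(BJ)/def2-SVP. The reaction energy of this step is -100.1 kcal/mol at M06-2X/def2-TZVP, -101.0 kcal/mol at ωB97M-V/def2-TZVP: a shift of -0.9 kcal/mol. Among the 156 steps counted for this class, shifts run from -2.0 kcal/mol to -0.8 kcal/mol in eight cases of ten, with a median of -1.3 kcal/mol; this step, one of those counted, lies inside that span. For a further step in this class, the reaction energy at ωB97M-V/def2-TZVP is estimated as the one at M06-2X/def2-TZVP less 1.3 kcal/mol, usually to within 0.7 kcal/mol, as far as that span reaches from the median; the margin tells how well the one level can stand in for the other in this class, not how accurate either is. Applied to this step, the rule turns -100.1 kcal/mol into -101.4 kcal/mol (less 1.3 kcal/mol); at ωB97M-V/def2-TZVP the calculation gives -101.0 kcal/mol; the difference, 0.4 kcal/mol, is inside the margin.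

How often such an estimate holds was counted on some computed cases of the class; for further cases it may hold less often.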